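`[Pd+:3]<-1(<-[P:1](c2ccccc2)(CCC[P:5]1(c1ccccc1)c1ccccc1)c1ccccc1)[CH2:6][CH2:4]c1ccccc1N1CCN(CC1)c1ccc(NC(C)=O)cc1`

Next to Pd3 sit P1, P5 and C6, and from C6 the chain runs on to C4, which carries H4 and a benzene ring with a piperazine at its ortho position. The far nitrogen of that piperazine bears a second benzene ring with an acetamide group. You asked in one line: what does it cost to move H4 from C4 onto the metal? The step runs like this: `[Pd+:3]<-1(<-[P:1](c2ccccc2)(CCC[P:5]1(c1ccccc1)c1ccccc1)c1ccccc1)[CH2:6][CH2:4]c1ccccc1N1CCN(CC1)c1ccc(NC(C)=O)cc1>>[PdH+:3]<-1<-2(<-[CH2:6]=[CH:4]1c1ccccc1N1CCN(CC1)c1ccc(cc1)NC(C)=O)<-[P:1](c1ccccc1)(c1ccccc1)CCC[P:5]2(c1ccccc1)c1ccccc1` The step is the loss of a beta hydrogen from a cationic palladium alkyl to the metal. Arrows in the drawing mark ligand atoms that lend electrons to the metal, and neighbouring carbons with arrows are held side-on as one unit. All the figures below have a single origin. OrbMol v2 (a neural network potential) provided both geometries and energies. At the start Pd3 bears bis(diphenylphosphino)propane. It is not drawn, but at the start H4 and C4 are already held by Pd3, an agostic contact. As drawn, Pd3-H4 forms, and C4-H4 breaks; C4 joins Pd3 as part of the bound alkene. The complex holds one positive charge in all, and the counterion was left out. On Pd3, C6 lies opposite P1 at the start and the former H4 opposite P5 at the end, and no rearranged form was calculated.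

A forecaster was given a note on the starting form, the drawing and the kind of step, and no number. The forecaster judged that the start already stood far along the path, with little left to do beyond sliding the hydrogen from carbon to metal while C6 and C4 became a bound alkene. The cationic metal seemed eager for electrons, which helped the agostic contact but also steadied the resting form, making the barrier the price of leaving that contact. The wide chelate appeared to crowd the metal and press alkyl and hydrogen together, a small help, while P5, lying opposite the incoming hydride, worked against the hydride-like end of the path. The benzylic position of C4, with its weakened bond and an alkene conjugated to the ring, pointed to a small barrier and a step near thermoneutral, and the piperazine looked like a spectator. The forecaster therefore pictured a saddle point late in geometry, with the new bond to the metal almost complete and C4-H4 well stretched but still in residual contact.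

Now the calculation. OrbMol v2 aims to copy ωB97M-V/def2-TZVPD, and a small network taught at this level on like steps corrected the electronic energies. Zero-point energy is missing from the electronic energies, while a hydrogen moves in this step. Values are gas-phase electronic energy, measured from the starting form, unless noted. The answer to your question is a 4.4 kcal/mol barrier in electronic energy. The path was traced from one initial conformer. The guess for the barrier in electronic energy, 5.0 kcal/mol, was 0.6 kcal/mol too high. Counting heat and entropy gives a free energy barrier of 3.8 kcal/mol at 298 K and one atmosphere (low modes treated after Grimme). The correction enters the electronic energy only, and the thermal terms are the potential's own. The end lies at 0.2 kcal/mol in electronic energy against the start, which counts as level. The free energy of the step at 298 K comes to 0.9 kcal/mol.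

Watch the frame around the moving hydrogen first. Pd3-C4 passes from 2.32 Å in the starting form to 2.29 Å at the top of the barrier. Pd3-C6 moves from 2.03 Å in the starting form to 2.14 Å at the top of the barrier and to 2.32 Å in the final form. At the top of the barrier C6-C4 stands at 1.41 Å; it is 1.49 Å in the starting form and 1.36 Å in the final form. Pd3-P5 passes from 2.26 Å in the starting form to 2.33 Å at the top of the barrier and to 2.38 Å in the final form. At the top of the barrier Pd3-P1 reads 2.29 Å; it is 2.35 Å in the starting form and 2.24 Å in the final form. Then turn to H4 itself. C4-H4 runs from 1.20 Å in the starting form to 1.68 Å at the top of the barrier. The guess for C4-H4 at the saddle, 1.48 Å, ended up 0.20 Å too short. At the top of the barrier Pd3-H4 is 1.59 Å, in the final form 1.56 Å. The guess for Pd3-H4 at the saddle, 1.62 Å, came out 0.03 Å too long.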